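Here is the drawing on our board: `n1(nc(C)c(c1/[NH+:6]=[C:9](\C)c1ccc(cc1)F)C(=O)c1ccccc1OC)C.[nH:8]1[c:5](C)[cH:1]cc1.c1ccc(cc1)OP(Oc1ccccc1)(=O)[O-]>>c1cc(c(OC)cc1)C(=O)c1c(C)nn(C)c1[NH:6][C@:9](c1ccc(cc1)F)([C@@H:1]1[C:5](C)=[NH+:8]C=C1)C.O=P(Oc1ccccc1)([O-])Oc1ccccc1`. In kind, the step is an addition of an indole or pyrrole to an iminium ion, with a phosphate beside both.

The forecaster thought that C1 of the neutral pyrrole would attack the electrophilic C9 of the protonated imine. It reasoned that the phosphate would hold the hydrogens on N6 and N8 in one organized ion pair. The forecaster argued that several things should raise the barrier. A fully substituted center would have to form at C9, next to a tertiary ring carbon. Attack at this beta position should be less favorable than attack at an alpha position, and the ring would give up its aromatic character. The forecaster assumed that a tight phosphate contact at the N6 hydrogen would weaken the electrophile. It thought that the saddle point would have to recover iminium character. The forecaster judged that the contact at the N8 hydrogen should help in return, by making the ring a better nucleophile. The forecaster concluded that these pulls would balance at one value for the barrier. It reasoned that a step climbing to a dearomatized cation should have a somewhat late saddle point, and it guessed from that a clearly partial C9-C1 bond.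

Now we read the drawing for ourselves. C9-C1 forms as the new bond. N6-C9 turns into a single bond, C1-C5 drops to a single bond, and C5-N8 becomes double. The formal positive charge stands on N6 in the substrate and on N8 in the product. The diphenyl phosphate appears unchanged on both sides of the arrow.

The neural network potential OrbMol v2 provided geometries and energies. We note on the board that barriers count from the starting minimum, in gas-phase electronic energy, unless noted; at the start of the path the molecules lie together as a single complex.

How high is this step? The computation finds an 18.3 kcal/mol barrier. The blind forecast of 16.0 kcal/mol for the barrier was 2.3 kcal/mol too low. This step carries a reaction energy of 12.8 kcal/mol from start to end of the path, with the products together as an ion pair. A single initial conformer stands behind the barrier.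

How far have the bonds changed at the transition state? GFN2-xTB supplied the bond orders, of Wiberg's kind. We find a C9-C1 bond order of 0.44 at the saddle and an N6-C9 bond order of 1.24. Inside the ring we read a C1-C5 bond order of 1.22 and a C5-N8 bond order of 1.42.

Now the new bond in space. The product has C9-C1 at 1.60 Å at the end of the path. The optimised saddle point has a C9-C1 length of 2.00 Å at the saddle point. The forecast of 2.05 Å for C9-C1 proved 0.05 Å too long. The potential approximates ωB97M-V with def2-TZVPD. The energy of the saddle point was raised by four tenths of a kcal/mol, to agree with DFT on like steps.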